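Let us put the step on the board: `c1(C)c(/C=C2/C(=O)N(C[CH:9]=[CH2:8])C(S2)=S)cc(n1-c1cccc(C(=O)O)c1)C.C1C([C:4]#[N+:7][O-:1])CCCC1>>N1(C[C@H:9]2[O:1][N:7]=[C:4]([CH2:8]2)C2CCCCC2)C(=S)S/C(=C\c2c(C)n(-c3cccc(c3)C(=O)O)c(C)c2)C1=O`.

The forecaster thought at once of the allyl double bond as a plain, unactivated alkene. It reasoned that the imide-like nitrogen sat behind a methylene group and exerted only a mild inductive pull. The forecaster concluded that no strong polar acceleration should appear. The forecaster was given the drawings, the changing bonds, the method and what was asked, but no number.

Let us read the drawing with that in mind. This is a cycloaddition of a nitrile oxide to a terminal alkene. On the left, the cyclohexyl nitrile oxide holds C4, N7 and O1 in a row, with the cyclohexyl ring on C4. The substrate carries its alkene at the tip of the allyl group on the ring nitrogen, with C8 as the terminal carbon and C9 as the inner one. On the right, C8-C4 is a new bond and C9-O1 is a new bond. C8-C9 becomes single, and C4-N7 is drawn as a double bond in the product. The product carries a new five-membered ring.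

The forecaster reasoned that the barrier should be that of a simple nitrile oxide adding to a terminal alkene. It argued that bending the nitrile oxide at carbon and nitrogen would cost energy. It thought that dispersion contact between the cyclohexyl ring and the large substrate should lower the value somewhat. For the geometry, the forecaster expected C8-C4 to be the shorter forming bond, since the terminal carbon was unhindered and the carbon end of the nitrile oxide had the better orbital overlap. It expected C9-O1 to be the longer one because it formed at the substituted carbon.

With those expectations on the board, we turn to the calculation. OrbMol v2 (a neural network potential) gave both energies and geometries. The potential approximates ωB97M-V/def2-TZVPD. A small network taught on like steps at the potential's target DFT level corrected geometries and energies alike. Numbers mean gas-phase electronic energy, measured from the separated molecules.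

How high is the saddle point? The computation returns a 12.2 kcal/mol barrier. The blind guess of 10.5 kcal/mol for the barrier ended up 1.7 kcal/mol too low. On the other side of the board we note an energy of reaction of -48.1 kcal/mol, between the separate, relaxed molecules of the two sides. The barrier is that of a single initial conformer.

Now we look at the bonds themselves. In the product we read a C8-C4 distance of 1.51 Å at the path's product end and a C9-O1 distance of 1.44 Å at the product end. GFN2-xTB supplied charges and Wiberg bond orders. At the transition state, the alkene and the nitrile oxide show C8-C9 with a bond order of 1.68 in the transition state, C4-N7 with a bond order of 2.10 and N7-O1 with a bond order of 1.38. The new bonds show C8-C4 with a bond order of 0.27 and C9-O1 with a bond order of 0.21.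

We come to the distances at the transition state. The computed structure has a C8-C4 separation of 2.19 Å at the saddle point. The forecast of 2.25 Å for C8-C4 came out 0.06 Å too long. The carbon-oxygen bond shows C9-O1 at 2.22 Å at the transition state. The guess of 2.40 Å for C9-O1 was 0.18 Å too long.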